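`O=S(=O)(c1ccccc1)[N:9]=[N+:8]=[N-:5].C/[CH:1]=[CH:7]\CC#N`

On the azide a benzenesulfonyl group sits on N9, bound through sulfur, and on the alkene C1 bears a methyl group while C7 bears a cyanomethyl group, each of these carbons also holding one hydrogen: `O=S(=O)(c1ccccc1)[N:9]=[N+:8]=[N-:5].C/[CH:1]=[CH:7]\CC#N>>C[C@@H:1]1[N:5]=[N:8][N:9](S(=O)(=O)c2ccccc2)[C@@H:7]1CC#N`. As drawn, from left to right, this step is a 1,3-dipolar cycloaddition of an azide to an alkene. The left side consists of two separate, overall neutral molecules. The first, `[N-:5]=[N+:8]=[N:9]S(=O)(=O)c1ccccc1`, is benzenesulfonyl azide, a chain of three nitrogens, N9, N8 and N5, with a formal positive charge on N8 and a formal negative charge on the terminal N5. The second, `C/[CH:1]=[CH:7]\CC#N`, is an open-chain nitrile of five carbons with its double bond between C1 and C7, the methyl and cyanomethyl groups drawn on the same side of that bond. The right side is one molecule, `C[C@@H:1]1[N:5]=[N:8][N:9](S(=O)(=O)c2ccccc2)[C@@H:7]1CC#N`, a triazoline: a five-membered ring of three nitrogens and two carbons, with the formal charges of the azide gone. Two bonds form. N9-C7 joins the sulfonyl-bearing nitrogen to the carbon with the cyanomethyl group, and N5-C1 joins the terminal nitrogen to the carbon with the methyl group. The opposite pairing, N9 with C1 and N5 with C7, is a different drawing from this one. No pair of bonded atoms comes apart entirely: C7-C1 drops to a single bond, and N9-N8 drops to a single bond. The cyano group stands one methylene away from C7, outside the new ring. In the product C1 and C7 are stereocentres, each drawn with a defined configuration. In this class two molecules become one; energies, geometries and harmonic frequencies alike come from B3LYP-D3(BJ)/def2-SVP, gas phase; the two reaction energies told here are taken between the separate, relaxed molecules of the two sides, as the product side's energy less the reactant side's; free energies are for ideal gases at 298.15 K, each species at 1 atm. This step's reaction energy: -30.4 kcal/mol in electronic energy, -10.4 kcal/mol in free energy; the correction is +20.0 kcal/mol. The entropy term alone comes to +17.1 kcal/mol: the product is one molecule where two moved and turned freely, and that motion is now vibration; zero-point energy and thermal enthalpy make up the other +2.9 kcal/mol of the correction. Whatever the class, over 22,021 computed steps in which two molecules become one, the largest with 28 non-hydrogen atoms, the median correction is +18.1 kcal/mol, four in five from +16.1 kcal/mol to +19.7 kcal/mol; without a class to go by, the estimate is the electronic reaction energy plus 18.1 kcal/mol, give or take 2.0 kcal/mol. That count is mostly of cycloadditions, though, and a whole class of any kind can lie outside its margin, often at about 15 kcal/mol. Within the class, over 636 counted steps, the correction has its median at +17.5 kcal/mol; +16.6 kcal/mol to +18.5 kcal/mol holds four of five; the step told here stands over that range. To estimate the reaction energy in free energy of a further step of this class, add 17.5 kcal/mol to its electronic reaction energy and allow 1.0 kcal/mol, as far as that range reaches from the median; it is the correction's spread that the margin measures: how accurate the reaction energy is at this level is another matter. For this step the coarser estimate is -12.3 kcal/mol, the computed value -10.4 kcal/mol: 1.9 kcal/mol away, inside the coarser rule's margin of 2.0 kcal/mol. With the class's median instead, -30.4 kcal/mol plus 17.5 kcal/mol makes -12.9 kcal/mol, 2.5 kcal/mol away from the computed -10.4 kcal/mol, outside the class's margin of 1.0 kcal/mol; here the coarser rule comes nearer.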